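The bonds to be made and broken are named by the drawing `c1ccc(-[n:4]2[n:5][n:8][c:9](-c3ccoc3)[n:3]2)cc1>>c1ccc([N-:4][N+:3]#[C:9]c2ccoc2)cc1.[N:5]#[N:8]`: C9-N8 and N4-N5 break, and the drawing has no new bond between atoms that are unbonded in the reactant. The step drawn here, read from left to right, is a loss of dinitrogen from a 2-substituted tetrazole to a nitrile imine. The reactant holds a five-membered ring with four nitrogen atoms and one carbon atom. Read round, the ring runs N4, N5, N8, C9, N3 and closes from N3 back to N4. N4 carries a phenyl group. C9 carries a furan ring, joined through the furan carbon next but one to its oxygen. N3, N5 and N8 bear no substituent, and the reactant is drawn with no formal charge on any atom. The two breaking bonds are the ones that flank the adjacent pair N5 and N8, and that pair makes up the dinitrogen on the product side, drawn with a triple bond between N5 and N8. The other product is an open chain in which N4 stands between the phenyl group and N3, N3 between N4 and C9, and C9 between N3 and the furan ring. In that chain N4 bears a formal negative charge, N3 bears a formal positive charge, and C9-N3 is drawn as a triple bond. A barrier is counted from the reactant at its lowest located minimum; barriers are told in electronic energy, at B3LYP-D3(BJ)/def2-SVP; a solvent model enters by single points alone, on the geometries optimised in the gas phase. For this step a barrier of 39.0 kcal/mol in the gas phase stands beside one of 40.2 kcal/mol in a conductor-like polarizable continuum model of acetonitrile, a shift of +1.2 kcal/mol with the change of medium. In the class as counted, 274 steps, the shift of the barrier has +3.0 kcal/mol as its median and +1.0 kcal/mol to +3.6 kcal/mol as the span of eight in ten; this step, itself counted, lies within that span. If a further step of this class is in question, the barrier in the conductor-like model of acetonitrile is estimated as the one in the gas phase plus 3.0 kcal/mol, the margin being 2.0 kcal/mol, the farthest that the span runs from its median; the margin is on the shift alone, not on how true the continuum model is; with 2.0 kcal/mol of margin on 3.0 kcal/mol, eight cases of ten share the sign of the shift, while its size runs from +1.0 kcal/mol to +3.6 kcal/mol. This step's barrier by the rule is 39.0 kcal/mol plus 3.0 kcal/mol, which is 42.0 kcal/mol; in the conductor-like model of acetonitrile the calculation finds 40.2 kcal/mol, a distance of 1.8 kcal/mol, inside the margin; had nothing been added, only 1.2 kcal/mol would lie between the two: this step is served better without the rule.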